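Let us begin with the ring in which the bonds change, and put the whole reaction on the board: `N#C[C:6]1=[CH:9][CH:3]=[CH:8]C1.COC[C:5](C)=[S:4]>>COC[C@@:5]1(C)[C@H:8]2C[C@:6](C#N)([CH:9]=[CH:3]2)[S:4]1`. At the saddle point the reacting atoms form a ring of six atoms: C8, C3, C9, C6, S4 and C5. As drawn, from left to right, this step is a hetero-Diels-Alder reaction of a diene with a thiocarbonyl compound.

We read the partners one at a time. In the diene `N#C[C:6]1=[CH:9][CH:3]=[CH:8]C1` the cyano group stands on C6, and the two double bonds, C9-C6 and C8-C3, are joined through C3-C9. In the thiocarbonyl compound `COC[C:5](C)=[S:4]` the carbon C5 carries a methyl group and the methoxymethyl group, and it is double-bonded to S4. Two bonds form: C8-C5 is one new bond and C6-S4 is the other. C5-S4 drops to a single bond. C9-C6 and C8-C3 each drop to a single bond, and C3-C9 rises to a double bond. The saddle point we are looking at is exo, with the methoxymethyl group as its reference group.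

The saddle point and the minima on both sides were optimised at B3LYP-D3(BJ)/def2-SVP, and each other level here is a single point on those geometries. How high does this saddle point stand above the separated molecules? How far does that number differ from level to level? And what does the energy of the whole step come to at each of them? Before any number, we agree on one convention: unless something else is named, barriers are counted from the separated molecules and given in electronic energy, in the gas phase, at B3LYP-D3(BJ)/def2-SVP.

We take the shifts before the barriers, and we start with the single point that changes the basis set alone. From B3LYP-D3(BJ)/def2-SVP to B3LYP-D3(BJ)/6-31G(d)//B3LYP-D3(BJ)/def2-SVP the barrier, counted from the separated molecules, moves by 0.5 kcal/mol: the two values count as about the same; both barriers are in electronic energy in the gas phase. Now we write down a single point that changes functional and basis set at once. From B3LYP-D3(BJ)/def2-SVP to M06-2X/def2-TZVP//B3LYP-D3(BJ)/def2-SVP the barrier, counted from the separated molecules, rises by 6.0 kcal/mol; both barriers are in electronic energy in the gas phase. The third single point changes both as well. From B3LYP-D3(BJ)/def2-SVP to PBE0-D3(BJ)/def2-TZVP//B3LYP-D3(BJ)/def2-SVP the barrier, counted from the separated molecules, rises by 2.1 kcal/mol; both barriers are in electronic energy in the gas phase.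

Now the barriers themselves, in the same order, with the geometry's own level at the top of the column. The calculation gives a barrier of 4.0 kcal/mol in electronic energy above the separated molecules at B3LYP-D3(BJ)/def2-SVP in the gas phase. Beneath it we write a barrier of 4.5 kcal/mol in electronic energy above the separated molecules at B3LYP-D3(BJ)/6-31G(d)//B3LYP-D3(BJ)/def2-SVP in the gas phase. The second single point comes out with a barrier of 10.0 kcal/mol in electronic energy above the separated molecules at M06-2X/def2-TZVP//B3LYP-D3(BJ)/def2-SVP in the gas phase. The third yields a barrier of 6.1 kcal/mol in electronic energy above the separated molecules at PBE0-D3(BJ)/def2-TZVP//B3LYP-D3(BJ)/def2-SVP in the gas phase.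

That leaves the other end of the path, the product `COC[C@]1(C)S[C@@]2(C#N)C=C[C@@H]1C2`, and a second column on the board. Where does it lie relative to the two starting molecules? For the optimised structures we note a -21.7 kcal/mol reaction energy in electronic energy between the separate, relaxed molecules of the two sides at B3LYP-D3(BJ)/def2-SVP in the gas phase. Changing the basis set alone brings a -20.8 kcal/mol reaction energy in electronic energy between the separate, relaxed molecules of the two sides at B3LYP-D3(BJ)/6-31G(d)//B3LYP-D3(BJ)/def2-SVP in the gas phase. The second single point carries a -22.6 kcal/mol reaction energy in electronic energy between the separate, relaxed molecules of the two sides at M06-2X/def2-TZVP//B3LYP-D3(BJ)/def2-SVP in the gas phase. The third one completes the column with a -25.9 kcal/mol reaction energy in electronic energy between the separate, relaxed molecules of the two sides at PBE0-D3(BJ)/def2-TZVP//B3LYP-D3(BJ)/def2-SVP in the gas phase.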